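`C[CH:5](C)[S:9][S@@:3](c1ccncc1)=[O:4]`

C5 carries two methyl groups and the hydrogen H5, and it is bonded to S9. S9 is bonded to S3, and S3 bears the oxygen O4 and a pyridine ring. Counting along the chain from H5 through C5, S9 and S3 to O4 gives five atoms. Drawn out, the step is `C[CH:5](C)[S:9][S@@:3](c1ccncc1)=[O:4]>>C[C:5](C)=[S:9].c1cc([S:3][OH:4])ccn1`.

The step drawn here, read from left to right, is a syn elimination of a thiosulfinate over five centres, giving a thiocarbonyl compound and a sulfenic acid.

What has to change for the right-hand side to exist? H5-C5 breaks, S9-S3 breaks and H5-O4 forms. C5-S9 rises to a double bond, and S3-O4 drops to a single bond. On the right, S9 stays on C5 in one molecule, while the other carries the pyridine ring on S3, with O4 on S3 and the former H5 on O4.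

A sceptic asks next what any energy for this step rests on. The saddle point and the minima on both sides were optimised at B3LYP-D3(BJ)/def2-SVP, and every other level named here is a single point on those geometries. That leaves two open questions. How high is the barrier at each level? And how far apart do the levels put it?

Here the level is B3LYP-D3(BJ)/def2-SVP in the gas phase, energies are told in electronic energy and a barrier is measured from the reactant at its lowest located minimum, save where something else is named. At the level of the geometries, the calculation arrives at a barrier that comes to 16.6 kcal/mol above the reactant at its lowest located minimum, in electronic energy at B3LYP-D3(BJ)/def2-SVP in the gas phase. What does the next level say of the same saddle point? Its single point yields a barrier that comes to 25.6 kcal/mol above the reactant at its lowest located minimum, in electronic energy at PBE0-D3(BJ)/def2-TZVP//B3LYP-D3(BJ)/def2-SVP in the gas phase. The remaining level brings a barrier that comes to 23.5 kcal/mol above the reactant at its lowest located minimum, in electronic energy at ωB97X-D/6-311+G(d,p)//B3LYP-D3(BJ)/def2-SVP in the gas phase.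

The two ends of the step need the same scrutiny: what separates the two product molecules from the reactant? The level of the geometries gives a 9.3 kcal/mol reaction energy between the separate, relaxed molecules of the two sides, in electronic energy at B3LYP-D3(BJ)/def2-SVP in the gas phase. The next single point yields a 19.6 kcal/mol reaction energy between the separate, relaxed molecules of the two sides, in electronic energy at PBE0-D3(BJ)/def2-TZVP//B3LYP-D3(BJ)/def2-SVP in the gas phase. The remaining one brings a 5.6 kcal/mol reaction energy between the separate, relaxed molecules of the two sides, in electronic energy at ωB97X-D/6-311+G(d,p)//B3LYP-D3(BJ)/def2-SVP in the gas phase.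

Back to the barrier, then, and to the question of distance between levels, taken in the same order. With B3LYP-D3(BJ)/def2-SVP as the reference, PBE0-D3(BJ)/def2-TZVP//B3LYP-D3(BJ)/def2-SVP gives a barrier, counted from the reactant at its lowest located minimum, that is 9.0 kcal/mol higher, in electronic energy in the gas phase. With B3LYP-D3(BJ)/def2-SVP as the reference, ωB97X-D/6-311+G(d,p)//B3LYP-D3(BJ)/def2-SVP gives a barrier, counted from the reactant at its lowest located minimum, that is 6.9 kcal/mol higher, in electronic energy in the gas phase. Outside that comparison, ωB97M-V/def2-TZVP, which benchmarks usually find more accurate, gives this step a barrier of 29.3 kcal/mol and a reaction energy of +14.6 kcal/mol on the same geometries.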